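In `N#C[C:1]([CH:9]=[CH2:6])=[CH2:7].CO/[CH:4]=[CH:5]/C#N>>CO[C@@H:4]1[CH2:6][CH:9]=[C:1](C#N)[CH2:7][C@H:5]1C#N`, the cyano member of this pair, a methoxy group sits on C4 and a cyano group on C5, the two reacting carbons of the alkene `CO/[CH:4]=[CH:5]/C#N`. The diene `[CH2:6]=[CH:9][C:1](=[CH2:7])C#N` carries a second cyano group on C1, an inner carbon joined to C7 and C9. C6-C4 forms and C7-C5 forms, closing a six-membered ring. C9-C1 rises to a double bond. C6-C9 drops to a single bond, C1-C7 drops to a single bond and C4-C5 drops to a single bond.

The methyl member has `[CH2:6]=[CH:9][C:1](=[CH2:7])C` as its diene, with a methyl group on C1 in place of the cyano group. C1 takes on no new bond to the alkene, and it stands next to C7, which does.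

The forecaster reasoned that a methyl group on C1 would raise the diene's highest occupied orbital and suit the cyano-bearing alkene better. A cyano group on C1 would lower that orbital and weaken the main orbital interaction. The forecaster thought that the methoxy group on C4 would offer the cyano member a weaker match. The forecaster concluded that the methyl member would have the lower barrier. It thought that one group on an inner diene carbon would shift a barrier by a moderate gap.

The setting, unless another is named: electronic energy, ωB97M-V/def2-TZVP//B3LYP-D3(BJ)/def2-SVP, the gas phase, with a barrier measured from the separated molecules. For the order of the two barriers, the blind forecast that the methyl member would have the lower barrier does not hold: the barrier in electronic energy above the separated molecules at ωB97M-V/def2-TZVP//B3LYP-D3(BJ)/def2-SVP in the gas phase for the methyl member, 27.8 kcal/mol, is higher than that for the cyano member, 24.7 kcal/mol. The blind forecast of 2.5 kcal/mol for the gap by which the methyl member would lie below the other, both barriers taken in electronic energy above the separated molecules at ωB97M-V/def2-TZVP//B3LYP-D3(BJ)/def2-SVP in the gas phase, came out 5.6 kcal/mol too large. In the calculation, the barrier in electronic energy above the separated molecules at ωB97M-V/def2-TZVP//B3LYP-D3(BJ)/def2-SVP in the gas phase of the cyano member lies 3.1 kcal/mol below that of the methyl member.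

Now the two transition states. The bond orders are of Wiberg's kind, in the IAO basis, at B3LYP-D3(BJ)/def2-SVP. The transition state is early in both members.

The varied group stands on C1, and C7 is the terminus bonded to it. How far has C7-C5 come? The share of its change in bond order that C7-C5 has made at the transition state of the methyl member, 36%, is smaller than that at the transition state of the cyano member, 43%.

C6 is joined to C1 through C9. What of C6-C4? The share of its change in bond order that C6-C4 has made at the transition state of the methyl member, 42%, is larger than that at the transition state of the cyano member, 30%.

And the two forming bonds as a pair? The mean share of their change in bond order that the two forming bonds have made at the transition state of the methyl member, 39%, and that at the transition state of the cyano member, 37%, are about the same. How evenly do they change? The synchronicity at the transition state of the methyl member, 0.92, is larger than that at the transition state of the cyano member, 0.81.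

At the end of the step, the reaction energy in electronic energy between the separate, relaxed molecules of the two sides at ωB97M-V/def2-TZVP//B3LYP-D3(BJ)/def2-SVP in the gas phase for the methyl member, -41.5 kcal/mol, and that for the cyano member, -42.1 kcal/mol, are about the same.

Does the progress of C6-C4 go along with the barrier in this pair?

In this pair the lower barrier in electronic energy above the separated molecules at ωB97M-V/def2-TZVP//B3LYP-D3(BJ)/def2-SVP in the gas phase goes with the smaller share of its change in bond order that C6-C4 has made at the transition state.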